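Start with the ring of atoms in which the bonds change, and read it off the reaction as drawn: `CC(=O)[CH:7]=[N+:9]=[N-:6].CO/[CH:5]=[CH:2]/C>>CO[C@H:5]1[C@H:7](C(C)=O)[N:9]=[N:6][C@@H:2]1C`. The step drawn here, read from left to right, is a 1,3-dipolar cycloaddition of a diazo compound to an alkene.

What are you looking at on the left? The diazo compound is a ketone whose chain ends in the three-atom unit C7, N9, N6, with the formal plus charge on N9 and the formal minus charge on N6. Its partner is an enol ether, with a double bond between C5 and C2. On the right you have one molecule, a ring of five atoms: C5, C7, N9, N6 and C2, with a double bond between the two nitrogens and no formal charges. Which bonds are new? There are two: C7-C5 joins the carbon of the diazo unit to one alkene carbon, and N6-C2 joins the terminal nitrogen to the other. Which are gone? On the drawing, no pair of atoms comes apart; C7-N9 drops to a single bond, and C5-C2 drops to a single bond. What sits at the reacting atoms? C7 carries the acetyl group, C5 the methoxy group and C2 the methyl group. In the alkene, you find the methoxy and methyl groups drawn trans across C5-C2. The product is drawn with a defined configuration at C5, C7 and C2.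

A single level serves throughout, B3LYP-D3(BJ)/def2-SVP in the gas phase, for geometries and harmonic frequencies too; the two reaction energies told here are taken between the separate, relaxed molecules of the two sides, as the product side's energy less the reactant side's; throughout this class two molecules become one. A correction of +4.0 kcal/mol leads from this step's reaction energy of -23.3 kcal/mol in electronic energy to -19.3 kcal/mol with zero-point energy. Every vibration keeps some energy even at absolute zero, its zero-point energy; two molecules end as one, so free motion has turned into further vibrations, and the product side holds more zero-point energy. Over all 22,029 computed steps in which two molecules become one, whatever their class, none larger than 28 non-hydrogen atoms, the median correction is +4.5 kcal/mol, four in five from +3.4 kcal/mol to +5.6 kcal/mol; for a step whose class is not counted, that gives: electronic reaction energy plus 4.5 kcal/mol, margin 1.1 kcal/mol. That count is mostly of cycloadditions, though, and a whole class of any kind can lie outside its margin. Counting this class alone, 719 steps give a median correction of +4.9 kcal/mol, four in five between +4.1 kcal/mol and +5.6 kcal/mol; the step told here stands under that range. On a further step of the class the estimate of the reaction energy with zero-point energy is its electronic reaction energy plus 4.9 kcal/mol, give or take 0.8 kcal/mol (how far that range reaches from its median); both margins are on the correction between the two kinds of energy, neither on the level's own error. The coarser rule, worked on this step, gives -18.8 kcal/mol where the calculation has -19.3 kcal/mol: 0.5 kcal/mol apart, inside the coarser rule's margin of 1.1 kcal/mol. By the class's rule the estimate is -23.3 kcal/mol plus 4.9 kcal/mol, or -18.4 kcal/mol: a gap of 0.9 kcal/mol to the computed -19.3 kcal/mol, outside that rule's margin of 0.8 kcal/mol; on this step the rule by the count of molecules is the closer of the two.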